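Look at the two molecules as drawn before you think of any energy. The diene `[CH2:9]=[CH:8][C:6](=[CH2:1])F` carries a fluorine on the inner carbon C6, next to the methylene end C1; its other end is C9. The alkene `[CH2:2]=[C:5](F)C(=O)OC` carries a fluorine and the methyl ester group on C5, while C2 is a plain methylene end. What must happen? C9-C2 forms and C1-C5 forms, C8-C6 rises to a double bond, C9-C8, C6-C1 and C2-C5 drop to single bonds, and a six-membered carbon ring results, `COC(=O)[C@@]1(F)CCC=C(F)C1`. The reacting atoms form a ring of six atoms at the endo saddle point.

How high would you place the barrier from the structures alone? The forecaster reasoned that the ester group makes the alkene a moderately reactive partner. It thought the fluorine on the diene would change little. The forecaster expected the fluorine next to the ester on C5 and the s-cis shape to add somewhat to the climb. For the reaction energy, the forecaster argued that two pi bonds should become two sigma bonds, so that much energy would be released.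

Now a convention: unless something else is named, an energy here is an electronic energy at ωB97M-V/def2-TZVP on geometries from B3LYP-D3(BJ)/def2-SVP in the gas phase, and a barrier is counted from the separated molecules. The saddle point comes out with a barrier of 19.9 kcal/mol in electronic energy above the separated molecules at ωB97M-V/def2-TZVP//B3LYP-D3(BJ)/def2-SVP in the gas phase. The blind forecast of 18.0 kcal/mol for the barrier in electronic energy above the separated molecules at ωB97M-V/def2-TZVP//B3LYP-D3(BJ)/def2-SVP in the gas phase lies 1.9 kcal/mol under the calculated value and counts as a hit. The other side of the step shows a -49.2 kcal/mol reaction energy in electronic energy between the separate, relaxed molecules of the two sides at ωB97M-V/def2-TZVP//B3LYP-D3(BJ)/def2-SVP in the gas phase. On that quantity, the blind forecast of -40.0 kcal/mol for the reaction energy in electronic energy between the separate, relaxed molecules of the two sides at ωB97M-V/def2-TZVP//B3LYP-D3(BJ)/def2-SVP in the gas phase lies 9.2 kcal/mol over the calculated value.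

Is that the only barrier you can quote? Change the kind of energy. Zero-point energy is the vibrational energy that a molecule keeps even in its lowest state. With it you get a barrier of 21.3 kcal/mol in electronic energy with zero-point energy above the separated molecules at ωB97M-V/def2-TZVP//B3LYP-D3(BJ)/def2-SVP in the gas phase. Next, going from electronic energy to enthalpy at B3LYP-D3(BJ)/def2-SVP in the gas phase moves the barrier, counted from the separated molecules, by 0.7 kcal/mol, which counts as about the same. The free energy is another matter: the calculation yields a barrier of 35.0 kcal/mol in free energy (low modes after Grimme, 1 atm) above the separated molecules at ωB97M-V/def2-TZVP//B3LYP-D3(BJ)/def2-SVP in the gas phase. Move the standard state and you read a barrier of 33.1 kcal/mol in free energy (low modes after Grimme, 1 M) above the separated molecules at ωB97M-V/def2-TZVP//B3LYP-D3(BJ)/def2-SVP in the gas phase.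

And from where do you count? Starting at the complex, the same saddle point has a barrier of 22.4 kcal/mol in electronic energy above the complex of the two partners at ωB97M-V/def2-TZVP//B3LYP-D3(BJ)/def2-SVP in the gas phase.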